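The case begins with `C=C(N)[C@@](C)(O)C=O`, drawn with labels as `C[C@:5](O)([CH:3]=[O:4])[C:2](N)=[CH2:9]`. Its hub is C5, a stereocentre with four different groups: a methyl group, a hydroxyl group, the aldehyde carbon C3 with its carbonyl oxygen O4, and the alkene carbon C2. C2 bears an amino group and is double-bonded to the terminal methylene carbon C9. The molecule is an open chain with two double bonds, one between two carbons and one between carbon and oxygen, and C5 stands between them.

An atom keeps its label through the whole chain. Among like atoms of a molecule, which one carries a label on is our convention, no finding. From the first structure to the last, by the labels: C9-C3, C2-C3 and C5-O4 are there at the end and were not at the start; C5-C3 was there at the start and is not at the end.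

What does each of the two computed steps contribute to that change, what does each saddle point look like, and how high does each one lie?

Taking the steps one at a time: in step 1 C9-C3 forms and C5-C3 breaks. The molecule this gives is `C/C(O)=C(/N)CC=O`, with labels `C/[C:5](O)=[C:2](/N)[CH2:9][CH:3]=[O:4]`. Read off the two drawings, the aldehyde group is attached at C5 in the reactant and at C9 in the product, and it keeps its carbonyl oxygen O4. Between these two drawings C9-C2 drops to a single bond and C5-C2 rises to a double bond. In the product C5 carries the methyl and hydroxyl groups on one carbon of the double bond, C2 carries the amino group on its partner, and C9 is a methylene link between C2 and C3. C5 has three neighbours there and bears no stereo mark; the drawing marks the geometry of the double bond. No ring has opened or closed.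

At the saddle point the reacting atoms form a ring of four atoms: C5, C2, C9 and C3. How far has each of the two contacts to C3 come in that picture? The charges are IAO charges and the bond orders are of Wiberg's kind, in the IAO basis, at B3LYP-D3(BJ)/def2-SVP on the data set's geometries. The optimised structure has C5-C3 at 1.82 Å and C9-C3 at 1.83 Å at the saddle point of step 1. The bond orders that go with these lengths are a C5-C3 bond order of 0.59 and a C9-C3 bond order of 0.62. The remaining two sides of the ring carry a C9-C2 bond order of 1.15 and a C5-C2 bond order of 1.11.

What does this saddle point cost? All energies here are electronic energies, without zero-point or thermal corrections, at B3LYP-D3/TZVP in the gas phase; a barrier counts from the molecule before its step, optimised on its own. From the RGD1 data set come the energies, at B3LYP-D3/TZVP; from us the bond orders and charges, at B3LYP-D3(BJ)/def2-SVP on its geometries; the set tied each saddle point to its reaction by a trained classifier and reports no path followed from any of them at a DFT level. The data set lists step 1 in the opposite direction: there the side told here as the reactant is listed as the product, and the barrier told here is counted from the data set's own energies of the saddle point and of that side. The calculation finds a barrier of 45.0 kcal/mol for step 1. Next to it stands a reaction energy of 0.7 kcal/mol for step 1.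

The second step takes `C/[C:5](O)=[C:2](/N)[CH2:9][CH:3]=[O:4]` as its reactant. In step 2 C2-C3 and C5-O4 form. The reacting atoms are the two carbons of the double bond, C5 and C2, and the two atoms of the carbonyl group, C3 and O4. Between reactant and product C5-C2 drops to a single bond, and C3-O4 drops to a single bond as well. The product is `C[C@]1(O)O[C@@H]2CC21N`, with labels `C[C@:5]1(O)[O:4][C@H:3]2[C:2]1(N)[CH2:9]2`. The drawing now holds two fused rings, a three-membered ring of carbons and a four-membered ring with one oxygen in it. C3, C9 and C2 make up the carbon ring; C5, O4, C3 and C2 make up the ring with the oxygen. In this product C5 has four single bonds, to the methyl group, the hydroxyl group, O4 and C2, and it is drawn as a stereocentre, as is C3. O4 is a ring oxygen between C5 and C3, and the amino group sits on C2, an atom that belongs to both rings. No double bond is left in the drawing.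

At this saddle point too the reacting atoms form a ring of four atoms. Which of the two new bonds has come further there? The optimised geometry shows C2-C3 at 1.67 Å and C5-O4 at 2.17 Å at the saddle point of step 2. The corresponding bond orders are a C2-C3 bond order of 0.64 and a C5-O4 bond order of 0.24. The remaining two sides of that ring come out with a C5-C2 bond order of 1.06 and a C3-O4 bond order of 1.22. For the energy, the data set's values give a barrier of 68.2 kcal/mol for step 2. Alongside stand a reverse barrier of 36.6 kcal/mol for step 2 and a reaction energy of 31.6 kcal/mol for step 2.

With the third structure reached, the energies can be read as a whole. No number here says that a molecule would take this road. Each step stands in the data set as an entry of its own, and we have laid them end to end: one entry's product is the next entry's reactant, and its energies in the two entries agree within 0.05 kcal/mol. On one scale the energies have the product of step 1 lying 0.7 kcal/mol above the starting molecule, and the saddle point of step 1 lying 45.0 kcal/mol above the starting molecule. Two measures of height can be named. The largest barrier is step 2's, 68.2 kcal/mol; the largest rise, 68.9 kcal/mol, runs from the starting molecule to step 2's saddle point; both end at that saddle point: judged by electronic energy, no step of this chain is called the slowest. For the second saddle point: step 2's barrier, 68.2 kcal/mol, is counted from the product of step 1, which lies 0.7 kcal/mol above the starting molecule: so the saddle point of step 2 lies 68.9 kcal/mol above the starting molecule. On the rise: the largest rise of this chain, 68.9 kcal/mol, runs from the starting molecule to the saddle point of step 2. At the molecule between the two steps, two directions can be weighed: the way on from the product of step 1, 68.2 kcal/mol to get over step 2's saddle point, is higher than the way back, 44.3 kcal/mol to get over step 1's. On the chain's close: this chain ends 32.3 kcal/mol above the starting molecule. On its top: the saddle point of step 2, 68.9 kcal/mol above the starting molecule, is the highest point of this chain.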